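The bonds to make and break in `C1CC1[N+:5](=[CH2:9])[CH-:6]/[CH:10]=[CH:3]\[CH3:7]>>C1CC1[N:5]([CH3:9])/[CH:6]=[CH:10]\[CH:3]=[CH2:7]` are H7-C9, which forms, and H7-C7, which breaks. As drawn, from left to right, this step is a [1,6] shift of hydrogen from a methyl group, cis to the dipole on the far carbon of the vinyl group, to the methylene end of a vinyl azomethine ylide, giving an N-methyl-1-aminodiene. The reactant carries its positive charge on N5, which holds a cyclopropyl group, a double bond to the methylene carbon C9 and a single bond to C6. C6 carries the negative charge and one hydrogen, and it is bonded to C10. C10 is double-bonded to C3, and C3 bears the methyl carbon C7, which holds H7. The chain C7, C3, C10, C6, N5, C9 links the two carbons that share H7. In the product, C9 is a new methyl group on a neutral N5 and C7 is a terminal methylene. C7-C3 rises to a double bond, C10-C6 rises to a double bond, C3-C10 drops to a single bond, and N5-C9 drops to a single bond. Both barriers are electronic energies in the gas phase, counted from the reactant at its lowest located minimum, on geometries from B3LYP-D3(BJ)/def2-SVP. -0.5 kcal/mol: by so much this step's barrier moves from M06-2X/def2-TZVP, 8.1 kcal/mol, to ωB97M-V/def2-TZVP, 7.6 kcal/mol. Eight of ten of the 127 steps of its class computed alike show a move between -1.2 kcal/mol and 0.0 kcal/mol, with a median of -0.6 kcal/mol: this step lies inside that span. The class's median added to the barrier at M06-2X/def2-TZVP estimates the barrier at ωB97M-V/def2-TZVP for a next step computed alike, 0.6 kcal/mol being the allowance: it held in eight of ten or more of these steps. With no median added, this step's two barriers, 8.1 kcal/mol and 7.6 kcal/mol, are 0.5 kcal/mol apart; the sum with the median is 7.5 kcal/mol, 0.1 kcal/mol the distance left: within the allowance. This step belongs to the 127 steps counted.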